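In `C[C:9](=[O:2])[C@H:4](c1ccco1)[SiH:1](C)C>>C/[C:9]([O:2][SiH:1](C)C)=[CH:4]/c1ccco1`, C4 carries a furyl ring, a hydrogen and the silyl group, and its neighbour C9 is a carbonyl carbon with a methyl group and the oxygen O2. Si1 bears two methyl groups and a hydrogen. As drawn, Si1-O2 forms, Si1-C4 breaks, C4-C9 rises to a double bond and C9-O2 drops to a single bond. As drawn, from left to right, this step is a 1,3-shift of a silyl group from carbon to oxygen.

From the structures one would expect a cyclic arrangement in which Si1 would bridge C4 and O2. The forecaster reasoned that silicon would accept additional coordination at low cost. It expected the furyl ring to spread the negative character developing at C4. The forecaster reasoned that the barrier would stem from breaking the Si1-C4 bond and part of the carbonyl pi bond at once. The forecaster argued that gaining a much stronger silicon-oxygen bond for a silicon-carbon bond would drive the step, and that the loss of the carbonyl double bond would offset this only in part. It expected conjugation of the new double bond with the furan ring to lower the product energy. On this reasoning the step should run downhill.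

How high is the saddle point? Energies are given in electronic energy at ωB97M-V/def2-TZVP//B3LYP-D3(BJ)/def2-SVP in the gas phase, unless something else is named, and a barrier is counted from the reactant at its lowest located minimum. The calculation finds a barrier in electronic energy above the reactant at its lowest located minimum at ωB97M-V/def2-TZVP//B3LYP-D3(BJ)/def2-SVP in the gas phase that comes to 30.5 kcal/mol. The blind forecast of 30.0 kcal/mol for the barrier in electronic energy above the reactant at its lowest located minimum at ωB97M-V/def2-TZVP//B3LYP-D3(BJ)/def2-SVP in the gas phase lies 0.5 kcal/mol under the calculated value and counts as a hit.

Zero-point energy is the vibrational energy that every molecule retains in its lowest vibrational state. With this term included, the step has a barrier in electronic energy with zero-point energy above the reactant at its lowest located minimum at ωB97M-V/def2-TZVP//B3LYP-D3(BJ)/def2-SVP in the gas phase that comes to 29.5 kcal/mol. Going from electronic energy to electronic energy with zero-point energy at B3LYP-D3(BJ)/def2-SVP in the gas phase moves the barrier, counted from the reactant at its lowest located minimum, by 1.0 kcal/mol, which counts as about the same. The next kind of energy gives a barrier in enthalpy above the reactant at its lowest located minimum at ωB97M-V/def2-TZVP//B3LYP-D3(BJ)/def2-SVP in the gas phase that comes to 29.3 kcal/mol. Going from electronic energy to enthalpy at B3LYP-D3(BJ)/def2-SVP in the gas phase lowers the barrier, counted from the reactant at its lowest located minimum, by 1.2 kcal/mol. Thermal corrections then yield a barrier in free energy (harmonic, 1 atm) above the reactant at its lowest located minimum at ωB97M-V/def2-TZVP//B3LYP-D3(BJ)/def2-SVP in the gas phase that comes to 29.9 kcal/mol. Going from electronic energy to free energy (harmonic, 1 atm) at B3LYP-D3(BJ)/def2-SVP in the gas phase moves the barrier, counted from the reactant at its lowest located minimum, by 0.6 kcal/mol, which counts as about the same. Attention to the low modes gives a barrier in free energy (low modes after Grimme, 1 atm) above the reactant at its lowest located minimum at ωB97M-V/def2-TZVP//B3LYP-D3(BJ)/def2-SVP in the gas phase that comes to 29.7 kcal/mol. Going from electronic energy to free energy (low modes after Grimme, 1 atm) at B3LYP-D3(BJ)/def2-SVP in the gas phase moves the barrier, counted from the reactant at its lowest located minimum, by 0.8 kcal/mol, which counts as about the same. The change of standard state brings a barrier in free energy (harmonic, 1 M) above the reactant at its lowest located minimum at ωB97M-V/def2-TZVP//B3LYP-D3(BJ)/def2-SVP in the gas phase that comes to 29.9 kcal/mol and a barrier in free energy (low modes after Grimme, 1 M) above the reactant at its lowest located minimum at ωB97M-V/def2-TZVP//B3LYP-D3(BJ)/def2-SVP in the gas phase that comes to 29.7 kcal/mol.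

From where is the barrier counted? A second starting point gives a barrier in electronic energy above the minimum at the reactant end of the path at ωB97M-V/def2-TZVP//B3LYP-D3(BJ)/def2-SVP in the gas phase that comes to 29.8 kcal/mol.

Where does the step lead? The step has a reaction energy of -12.7 kcal/mol in electronic energy between the minima at the two ends of the path at ωB97M-V/def2-TZVP//B3LYP-D3(BJ)/def2-SVP in the gas phase. The geometry method gives a reaction energy of -12.5 kcal/mol in electronic energy between the minima at the two ends of the path at B3LYP-D3(BJ)/def2-SVP in the gas phase. The full molecules show a reaction energy of -12.9 kcal/mol in electronic energy between the separate, relaxed molecules of the two sides at ωB97M-V/def2-TZVP//B3LYP-D3(BJ)/def2-SVP in the gas phase. The blind forecast of -18.0 kcal/mol for the reaction energy in electronic energy between the separate, relaxed molecules of the two sides at ωB97M-V/def2-TZVP//B3LYP-D3(BJ)/def2-SVP in the gas phase lies 5.1 kcal/mol under the calculated value.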